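Let us take this case slowly, and you start where you always start, with the drawing. The reactant is `[H]/[O+:5]=[C-:9]\[CH2:8]C(N)O`. Look at C9. It is drawn with a formal negative charge, it has only two neighbours, and one of them is O5, drawn with a formal positive charge, a double bond to C9 and a hydrogen of its own. The other neighbour is C8, a methylene carbon. One of its hydrogens is H8. What else hangs on C8? A carbon that bears an amino group and a hydroxyl group. That carbon and its two groups appear unchanged in the product, `NC(O)/[CH:8]=[CH:9]/[OH:5]`.

Now compare the two drawings. In the product the former H8 sits on C9. So C8-H8 breaks and C9-H8 forms. The hydrogen moves from one carbon to the carbon next door, and the reacting atoms C8, C9 and H8 make a ring of three atoms at the transition state. The drawing changes around them as well. C9-C8 rises to a double bond, and C9-O5 drops to a single bond, which leaves O5 as a plain hydroxyl oxygen and removes both formal charges.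

What is open? Three things. Where on the path does the transition state lie? Where does H8 stand between its two carbons at that place? And how high is the climb?

Two conventions come before any number. For the bonds, by bond order is meant the Wiberg bond order in the IAO basis, by charge the IAO charge. For the energies, energies are given in electronic energy at B3LYP-D3(BJ)/def2-SVP in the gas phase, unless something else is named, and a barrier is counted from the minimum at the reactant end of the path.

Begin at the reactant end and keep your eye on H8 and its two distances, the one to C8 that it holds and the one to C9 across the corner. 2% into the stretch of the path in which the bonds change, the electronic energy at B3LYP-D3(BJ)/def2-SVP in the gas phase stands at 6.1 kcal/mol above the minimum at the reactant end of the path; C9-H8 is 1.86 Å long (bond order 0.07), C8-H8 is 1.12 Å long (0.86).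

Is there a stop on the way, an intermediate in which H8 belongs to neither carbon? According to the calculation, the path runs in one stage.

So you can move on along that path and ask where each of the two bonds to H8 reaches its midpoint. For the new bond, C9-H8 is half changed at 57% of the stretch of the path in which the bonds change. For the old one, C8-H8 is half changed at 56% of that stretch.

And the top of the path? In the calculation the transition state comes at 58% of that stretch, and judged by how far the bond changes have come, the transition state is central.

Go to that place and look again at the triangle of C8, C9 and H8, with both distances and both bond orders side by side. 58% into the stretch of the path in which the bonds change, the electronic energy at B3LYP-D3(BJ)/def2-SVP in the gas phase stands at 24.6 kcal/mol above the minimum at the reactant end of the path; C9-H8 is 1.30 Å long (bond order 0.49), C8-H8 is 1.36 Å long (0.42).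

That leaves the height. Counted as agreed, the migration of H8 has a barrier of 24.6 kcal/mol in electronic energy above the minimum at the reactant end of the path at B3LYP-D3(BJ)/def2-SVP in the gas phase. What does a second functional with a bigger basis say on the same geometries? It yields a barrier of 24.7 kcal/mol in electronic energy above the minimum at the reactant end of the path at ωB97M-V/def2-TZVP//B3LYP-D3(BJ)/def2-SVP in the gas phase.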